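`CCCC1([S@H+:7][SiH2-:4])CC1`

Si4-H7 has to be made and S7-H7 broken in `CCCC1([S@H+:7][SiH2-:4])CC1>>CCCC1([S:7][SiH3:4])CC1`. As drawn, from left to right, this step is a shift of a hydrogen from sulfur to silicon in the Lewis adduct of a silylene with a single thiol molecule, the second half of the insertion into the S-H bond, computed in the gas phase.

What is the carbon skeleton? It is a three-membered carbon ring made of two methylene groups and one ring carbon that bears a propyl chain and S7.

What surrounds the reacting atoms in the reactant? S7 has three bonds, to the ring carbon, to Si4 and to H7, and it bears the formal positive charge. Si4 has three bonds, to S7 and to two hydrogens, and it bears the formal negative charge.

What surrounds them in the product? S7 has two bonds, to the ring carbon and to Si4. Si4 carries three hydrogens, the former H7 among them. Both atoms are formally neutral.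

Barriers are heights above the reactant at its lowest located minimum; the level is B3LYP-D3(BJ)/def2-SVP throughout, and the kind of energy is electronic; a solvent model enters by single points alone, on the geometries optimised in the gas phase. In the gas phase this step's barrier is 15.2 kcal/mol; in a conductor-like polarizable continuum model of acetonitrile it is 19.6 kcal/mol, and the shift is +4.4 kcal/mol. Looking at all 141 counted steps of this class, this change of medium moves the barrier by +3.7 kcal/mol in the median; +2.8 kcal/mol to +4.6 kcal/mol covers eight of ten steps; this step is one of the counted; it lies within that span. As for a further step of this class, add 3.7 kcal/mol to its barrier in the gas phase to estimate the one in the conductor-like model of acetonitrile, in most cases within 0.9 kcal/mol, the farthest that the span runs from its median; no error of a continuum model is in that margin, only the spread of the shift. For the step at hand, 15.2 kcal/mol plus 3.7 kcal/mol gives 18.9 kcal/mol; in the conductor-like model of acetonitrile the calculation finds 19.6 kcal/mol, and that leaves 0.7 kcal/mol, inside the margin; the barrier in the gas phase, left as it is, lies 4.4 kcal/mol from the value computed in the conductor-like model of acetonitrile.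

How often such an estimate holds was counted on some computed cases of the class; for further cases it may hold less often.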